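Q: For the step `C(#CC)C#CC#C/C=C/[C@H]1[C@H]([CH:3]=[CH2:9])O1.[N+:5](#[C:4]c1ccc(cc1)F)[O-:8]>>C(C#CC#CC)#C/C=C/[C@@H]1O[C@H]1[C@@H:3]1[CH2:9][C:4](c2ccc(F)cc2)=[N:5][O:8]1`, how large is the barrier, and how far apart are the reacting atoms at the transition state?

A: The forecaster thought that the vinyl group of the substrate would take up the nitrile oxide in one concerted act, and that the long chain of triple bonds would stay out of the reaction. The forecaster saw the structures, the changing bonds, the method and what was asked, but no number.

Let us read the drawing slowly. C3 and C9 are the two alkene carbons. C3 bears the epoxide ring, and C9 is a terminal methylene. In the nitrile oxide, C4 bears the fluorophenyl ring, and N5 stands between C4 and O8. The bonds C9-C4 and C3-O8 form. The product holds a new five-membered ring, while the epoxide ring and the chain are drawn alike on both sides.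

Now the reasoning on the two new bonds. The forecaster expected C9-C4 to be the more advanced contact, since carbon-carbon bonding should drive the addition and the terminal carbon should be open to attack. The forecaster judged that C3-O8 would be the less advanced contact because of the epoxide ring at C3. It reasoned too that oxygen attack would be longer-ranged and that the oxygen lone pairs would repel the alkene's electrons.

The barrier came next in that reasoning. The forecaster pictured the nitrile oxide as a high-energy molecule and thought that bending its linear unit would be the main cost. It judged that the epoxide ring would neither strongly activate nor deactivate the alkene. It argued that dispersion and electrostatic attraction between the two molecules should lower the apparent barrier. The forecaster assumed that no zero-point or entropy penalty would enter the count.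

Now let us turn to the calculation, item by item. This is a cycloaddition of a nitrile oxide to a terminal alkene. Behind the coordinates and energies stands OrbMol v2, a neural network potential. The potential was trained to match ωB97M-V/def2-TZVPD. A small network taught on similar steps at the potential's target DFT level corrected both geometries and energies. For the energies, the zero is the isolated molecules, with gas-phase electronic energy.

The calculation arrives at an activation barrier of 12.4 kcal/mol. The blind forecast of 10.0 kcal/mol for the barrier lies 2.4 kcal/mol under the calculated value. The step as a whole carries a -49.6 kcal/mol reaction energy, between the isolated, relaxed molecules of the two sides. One initial conformer stands behind the barrier.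

How far have the bonds changed at the saddle point? GFN2-xTB gave the Wiberg bond orders and the charges. Among the new bonds, the calculation assigns a bond order of 0.28 for C9-C4 at the saddle and a bond order of 0.18 for C3-O8. Around them stand a bond order of 1.66 for C9-C3, a bond order of 2.05 for C4-N5 and a bond order of 1.39 for N5-O8. The substrate has given up electron density at the saddle point, and the fluorophenyl nitrile oxide has taken up electron density at the saddle point.

Last come the distances you asked about. For comparison, the finished ring has C9-C4 measuring 1.51 Å at the path's end and C3-O8 measuring 1.44 Å at the product end. Turning to the saddle point, the optimised structure shows C9-C4 at 2.17 Å in the transition state. The guess of 2.22 Å for C9-C4 is 0.05 Å longer than the calculated value. The other contact remains. Here the geometry has C3-O8 measuring 2.29 Å at the saddle point. The forecast of 2.42 Å for C3-O8 is 0.13 Å longer than the calculated value.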